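Notes on one step, forecast first. The forecaster had the structures, the bonds that change, the level and the medium, and it had no number from the calculation. The step as drawn: `O=C[C@]1(Cl)C[C@H:6]2[C:5](=O)[O:7][C@@H:1]1[CH:4]=[CH:2]2>>O=[C:5]=[O:7].O=C[C@]1(Cl)C[CH:6]=[CH:2][CH:4]=[CH:1]1`. As drawn, from left to right, this step is a retro-Diels-Alder loss of carbon dioxide from the bicyclic adduct of a 2-pyrone and an alkene.

Reading the structures: C5 is the carbonyl carbon of the lactone. It is bonded to C6 and to O7, and O7 is bonded to C1, so C5 and O7 bridge a six-membered carbon ring. C2 and C4 carry the double bond of that ring. A chlorine and an aldehyde group stand on the quaternary ring carbon next to C1. Two bonds break, C6-C5 and C1-O7, and C5 leaves with O7 as carbon dioxide. In the drawn product C6-C2 and C4-C1 are double bonds, C2-C4 is a single bond, and O7-C5 is one of the two double bonds of carbon dioxide.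

The forecaster reasoned that both bonds should break in a single transition state. The forecaster argued that oxygen lone pairs should assist the cleavage of the polar C1-O7, and that C6-C5 should lag somewhat behind. It guessed a length for each breaking bond and expected C1-O7 to be the longer of the pair. The forecaster thought the chlorine and the aldehyde group should neither lower nor raise the barrier much. The forecaster reasoned that a cyclohexadiene product should offer no ring-based drive to flatten the barrier. It judged that losing two sigma bonds against gaining one pi bond and carbon dioxide should keep the step from being easy. The transition state should be central, with bond breaking roughly midway.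

Now the calculation. The setting, unless another is named: electronic energy, M06-2X/def2-TZVP//B3LYP-D3(BJ)/def2-SVP, the gas phase, with a barrier measured from the reactant at its lowest located minimum. The saddle point has a single imaginary frequency of 574i cm-1, and the path has a single stage. In that mode, C6-C5 makes up 67% of the stretching of the two breaking bonds in the imaginary mode, and C1-O7 makes up 33% of the stretching of the two breaking bonds in the imaginary mode.

How high is the saddle point? The climb comes out as a barrier of 41.0 kcal/mol at M06-2X/def2-TZVP//B3LYP-D3(BJ)/def2-SVP in the gas phase, in electronic energy, above the reactant at its lowest located minimum. The blind forecast of 33.0 kcal/mol for the barrier in electronic energy above the reactant at its lowest located minimum at M06-2X/def2-TZVP//B3LYP-D3(BJ)/def2-SVP in the gas phase was 8.0 kcal/mol too low. Over the whole step the balance is a reaction energy of -7.1 kcal/mol at M06-2X/def2-TZVP//B3LYP-D3(BJ)/def2-SVP in the gas phase, in electronic energy, between the separate, relaxed molecules of the two sides.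

On to the geometry. The path opens with a C6-C5 distance of 1.53 Å at the reactant end of the path and reaches a C6-C5 distance of 1.80 Å at the transition state. The forecast of 2.10 Å for C6-C5 was 0.30 Å too long. The carbon-oxygen bond runs from a C1-O7 distance of 1.44 Å at the reactant end of the path to a C1-O7 distance of 2.13 Å at the transition state. The forecast of 2.22 Å for C1-O7 was 0.09 Å too long, which counts as a hit.

How far has the electronic change come at that point? By bond order is meant the Wiberg bond order in the IAO basis, by charge the IAO charge, at B3LYP-D3(BJ)/def2-SVP. The lactone oxygen starts with a charge of -0.33 e on O7 at the reactant end of the path and comes to a charge of -0.42 e on O7 at the transition state. For the carbonyl carbon the same two points give a charge of 0.51 e on C5 at the reactant end of the path and a charge of 0.53 e on C5 at the transition state. The two breaking bonds show C6-C5 with a bond order of 0.57 and C1-O7 with a bond order of 0.30. The other bonds in play stand at C6-C2 with a bond order of 1.28, C4-C1 with a bond order of 1.42 and O7-C5 with a bond order of 1.50. Then comes C2-C4 with a bond order of 1.44. As progress, C6-C5 stands at 39% of its change in bond order, and C1-O7 stands at 68% of its change in bond order. The two breaking bonds have made 53% of their change in bond order on average. The blind forecast that the transition state would be central holds: the transition state is central.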